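`C[C:9]1=[C:8](N)O[CH2:1][C:7]1=[O:5]`

Two bonds carry this rearrangement as drawn: C1-C8 forms and C1-C7 breaks. In the reactant `C[C:9]1=[C:8](N)O[CH2:1][C:7]1=[O:5]` the methylene carbon C1 stands in a five-membered ring between the ring oxygen and the carbonyl carbon C7. The carbon C8 bears the amino group and the same ring oxygen, and it is joined to C9 by a double bond. C9 carries the methyl group and closes the ring to C7. In the product `C[C:9](=[C:7]=[O:5])[C@:8]1(N)O[CH2:1]1` the methylene carbon has left C7 and is attached to C8, so a three-membered ring of C1, C8 and the oxygen results. Alongside this, C8-C9 drops to a single bond and C7-C9 rises to a double bond, which leaves C9, C7 and O5 as a chain of two double bonds outside the small ring. At the saddle point the reacting atoms form a ring of four atoms.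

The saddle point and the minima on both sides of it were optimised at B3LYP-D3(BJ)/def2-SVP in the gas phase; every other level discussed below is a single point on those structures. Two questions are open. How high is the climb for moving a methylene group from one carbon to another across such a ring? And how does that number respond when the level is changed while the structures are kept? For what comes next, energies are given in electronic energy at B3LYP-D3(BJ)/def2-SVP in the gas phase, unless something else is named, and a barrier is counted from the minimum at the reactant end of the path.

The shifts are taken up before the absolute values, starting with the level nearest in name to that of the optimisation. Set against B3LYP-D3(BJ)/def2-SVP, B3LYP/def2-SVP//B3LYP-D3(BJ)/def2-SVP moves the barrier, counted from the minimum at the reactant end of the path, by 0.2 kcal/mol, which counts as about the same, both in electronic energy in the gas phase. The next level changes the name in both of its parts. Set against B3LYP-D3(BJ)/def2-SVP, M06-2X/def2-TZVP//B3LYP-D3(BJ)/def2-SVP moves the barrier, counted from the minimum at the reactant end of the path, by 0.9 kcal/mol, which counts as about the same, both in electronic energy in the gas phase. The third level shares its second part with the one just treated. Set against B3LYP-D3(BJ)/def2-SVP, ωB97M-V/def2-TZVP//B3LYP-D3(BJ)/def2-SVP moves the barrier, counted from the minimum at the reactant end of the path, by 0.4 kcal/mol, which counts as about the same, both in electronic energy in the gas phase.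

The barriers themselves come in the same order of levels. In the calculation, keeping the structures of the saddle point and of the minima on both sides as B3LYP-D3(BJ)/def2-SVP gave them, the barrier in electronic energy above the minimum at the reactant end of the path in the gas phase is 77.7 kcal/mol at B3LYP-D3(BJ)/def2-SVP, 77.5 kcal/mol at B3LYP/def2-SVP, 76.8 kcal/mol at M06-2X/def2-TZVP and 77.3 kcal/mol at ωB97M-V/def2-TZVP.

There remains the question of where the product minimum lies relative to the reactant minimum. At the level of the optimisation the calculation finds a reaction energy in electronic energy between the minima at the two ends of the path at B3LYP-D3(BJ)/def2-SVP in the gas phase that comes to 49.9 kcal/mol. Beside it stands a reaction energy in electronic energy between the minima at the two ends of the path at B3LYP/def2-SVP//B3LYP-D3(BJ)/def2-SVP in the gas phase that comes to 49.6 kcal/mol. The third entry is a reaction energy in electronic energy between the minima at the two ends of the path at M06-2X/def2-TZVP//B3LYP-D3(BJ)/def2-SVP in the gas phase that comes to 44.2 kcal/mol. The series closes with a reaction energy in electronic energy between the minima at the two ends of the path at ωB97M-V/def2-TZVP//B3LYP-D3(BJ)/def2-SVP in the gas phase that comes to 45.7 kcal/mol.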